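The bonds at issue in `C[N+:9](C)([O-:1])[CH2:6][CH2:2]C(F)(F)C(F)(F)F>>C[N:9](C)[OH:1].FC(F)(F)C(F)(F)[CH:2]=[CH2:6]` are H2-O1, which forms, and H2-C2 and C6-N9, which break. As drawn, from left to right, this step is a Cope elimination.

The reactant `C[N+:9](C)([O-:1])[CH2:6][CH2:2]C(F)(F)C(F)(F)F` is a single molecule, an amine oxide. N9 carries two methyl groups, the oxygen O1 and the methylene carbon C6, four substituents in all, and is drawn with a formal positive charge. O1 is bonded to N9 alone and is drawn with a formal negative charge. From C6 the chain continues to C2, a second methylene carbon, and C2 bears H2, one other hydrogen and a pentafluoroethyl group. That group is joined to C2 through its difluorinated carbon, whose neighbour is a trifluoromethyl carbon; neither carbon is labelled, and no bond of theirs changes. The two methyl groups on N9 likewise carry no label and keep their bonds. C6 and C2 are neighbours, so the reacting atoms are O1, N9, C6, C2 and H2, and the oxygen that takes up H2 is the one attached to N9 in the same molecule.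

The step ends in two molecules. `C[N:9](C)[OH:1]` is a hydroxylamine: H2-O1 is its new bond, O1 bears N9 and the former H2, and N9, bearing O1 and the two methyl groups, is neutral. `[CH2:6]=[CH:2]C(F)(F)C(F)(F)F` is a terminal alkene: C2-C6 rises to a double bond, C6 is now a methylene end, and C2 bears one hydrogen and the pentafluoroethyl group.

Both barriers count from the reactant at its lowest located minimum, at B3LYP-D3(BJ)/def2-SVP in the gas phase, with geometries and harmonic frequencies of that level; in this class one molecule passes through the saddle point. The energy that vibrations keep at absolute zero, the zero-point energy, differs between starting point and saddle point: that difference is added. 13.2 kcal/mol in electronic energy, 9.4 kcal/mol with zero-point energy: a correction of -3.8 kcal/mol. 63 reactions of the class are counted: their median correction is -4.3 kcal/mol, and four of five run from -4.8 kcal/mol to -3.5 kcal/mol. What to try on a further reaction of the class: take off 4.3 kcal/mol, allow a margin of 0.8 kcal/mol; at least four cases in five stayed inside that. For this reaction the median correction gives 8.9 kcal/mol, the computed barrier 9.4 kcal/mol: a gap of 0.5 kcal/mol, inside the margin.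

How often such an estimate holds was counted on some computed cases of the class; for further cases it may hold less often.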